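On the left of `N#Cc1ccc([C:2]2=[C:9](Cl)[C@H:3]3CC[C@@H:7]2[C:5]3=[O:6])cc1>>N#Cc1ccc([C:2]2=[CH:7]CC[CH:3]=[C:9]2Cl)cc1.[C-:5]#[O+:6]`, C2 and C9 are the two ends of a double bond. C2 carries a para-cyanophenyl group and C9 carries a chlorine. C2 is bonded to the bridgehead C7, and C9 is bonded to the bridgehead C3. Between C3 and C7 run a saturated two-carbon bridge and the carbonyl carbon C5 with its O6.

As drawn, from left to right, this step is a cheletropic loss of carbon monoxide from a cyclic ketone to a diene.

C3-C5 and C7-C5 break, and C5 leaves with O6 as carbon monoxide. C3-C9 rises to a double bond, C2-C7 rises to a double bond, C5-O6 rises to a triple bond, and C9-C2 drops to a single bond. The right side keeps a six-membered carbon ring.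

The forecaster reasoned that two strong carbon-carbon bonds must stretch at once before the diene conjugation develops. It thought the opening of the bridged framework should supply driving force. The conjugated diene and the carbon monoxide should add to that pull. The forecaster expected the cyanophenyl group to bring the barrier down somewhat. The chlorine was thought to be a mild help. Both substituents should make the step release more energy than the parent would. The forecaster concluded that the step should release energy overall.

For the height of the step, note that unless something else is named, an energy here is an electronic energy at ωB97M-V/def2-TZVP on geometries from B3LYP-D3(BJ)/def2-SVP in the gas phase, and a barrier is counted from the reactant at its lowest located minimum. The calculation finds a barrier in electronic energy above the reactant at its lowest located minimum at ωB97M-V/def2-TZVP//B3LYP-D3(BJ)/def2-SVP in the gas phase that comes to 38.3 kcal/mol.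

The blind forecast of 31.0 kcal/mol for the barrier in electronic energy above the reactant at its lowest located minimum at ωB97M-V/def2-TZVP//B3LYP-D3(BJ)/def2-SVP in the gas phase lies 7.3 kcal/mol under the calculated value.

With zero-point motion counted, the step shows a barrier in electronic energy with zero-point energy above the reactant at its lowest located minimum at ωB97M-V/def2-TZVP//B3LYP-D3(BJ)/def2-SVP in the gas phase that comes to 35.5 kcal/mol.

The next figure is the heat taken up at constant pressure in climbing to the saddle point. The step then has a barrier in enthalpy above the reactant at its lowest located minimum at ωB97M-V/def2-TZVP//B3LYP-D3(BJ)/def2-SVP in the gas phase that comes to 36.0 kcal/mol.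

Next comes a barrier in free energy (harmonic, 1 atm) above the reactant at its lowest located minimum at ωB97M-V/def2-TZVP//B3LYP-D3(BJ)/def2-SVP in the gas phase that comes to 34.8 kcal/mol. With the low modes treated differently, the same saddle point shows a barrier in free energy (low modes after Grimme, 1 atm) above the reactant at its lowest located minimum at ωB97M-V/def2-TZVP//B3LYP-D3(BJ)/def2-SVP in the gas phase that comes to 35.0 kcal/mol. With the standard state changed as well, the calculation reports a barrier in free energy (low modes after Grimme, 1 M) above the reactant at its lowest located minimum at ωB97M-V/def2-TZVP//B3LYP-D3(BJ)/def2-SVP in the gas phase that comes to 35.0 kcal/mol. The harmonic treatment at that standard state has a barrier in free energy (harmonic, 1 M) above the reactant at its lowest located minimum at ωB97M-V/def2-TZVP//B3LYP-D3(BJ)/def2-SVP in the gas phase that comes to 34.8 kcal/mol.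

The count can also start somewhere else. A second starting point brings a barrier in electronic energy above the minimum at the reactant end of the path at ωB97M-V/def2-TZVP//B3LYP-D3(BJ)/def2-SVP in the gas phase that comes to 37.5 kcal/mol.

That leaves where the step leads. Turning to the overall energy balance, the blind forecast of -16.0 kcal/mol for the reaction energy in electronic energy between the separate, relaxed molecules of the two sides at ωB97M-V/def2-TZVP//B3LYP-D3(BJ)/def2-SVP in the gas phase lies 24.7 kcal/mol under the calculated value.

The step has an 8.7 kcal/mol reaction energy in electronic energy between the separate, relaxed molecules of the two sides at ωB97M-V/def2-TZVP//B3LYP-D3(BJ)/def2-SVP in the gas phase.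

The path has a 6.6 kcal/mol reaction energy in electronic energy between the minima at the two ends of the path at ωB97M-V/def2-TZVP//B3LYP-D3(BJ)/def2-SVP in the gas phase.

The geometry method has a 9.8 kcal/mol reaction energy in electronic energy between the minima at the two ends of the path at B3LYP-D3(BJ)/def2-SVP in the gas phase.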